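`Clc1ccccc1-[c:2]1[n:5][n:6][cH:8][n:1][n:3]1.C[C:4]#[CH:7]>>C[C:4]1=[CH:7][C@@H:8]2[N:6]=[N:5][C@@:2]1(c1ccccc1Cl)[N:3]=[N:1]2`

`Clc1ccccc1-[c:2]1[n:5][n:6][cH:8][n:1][n:3]1.CO[C:4]#[CH:7]>>CO[C:4]1=[CH:7][C@H:8]2[N:6]=[N:5][C@:2]1(c1ccccc1Cl)[N:3]=[N:1]2`

Each of the two reactions drawn here, read from left to right, is a Diels-Alder reaction of an azine with an alkyne.

The azine is the same in the methyl member and the methoxy member: a tetrazine, a six-membered ring whose atoms run C2, N5, N6, C8, N1, N3. C2 carries a phenyl ring with a chlorine on the carbon ortho to the point of attachment, and C8 carries a hydrogen. The partner in each member is a terminal alkyne, with C4 triple-bonded to C7 and a hydrogen on C7. Two bonds form in both reactions: C2-C4 and C8-C7. Each new bond joins a carbon of the azine to a carbon of the alkyne. No bond breaks as drawn, and the six-membered ring stays whole. C4-C7 drops to a double bond. N3-N1 and N5-N6 rise to double bonds, while C2-N3, C2-N5, N1-C8 and N6-C8 drop to single bonds.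

The one group that differs sits on C4: a methyl group in the methyl member, and a methoxy group, bound through its oxygen, in the methoxy member. C4 gains a bond to C2, so the group stands directly on a reacting atom. Each product is a bicyclic molecule with eight ring atoms. Its bridgeheads, C2 and C8, are linked by three bridges of two atoms each: C4-C7, N5-N6 and N3-N1. C2 keeps the chlorophenyl ring and C8 its hydrogen.

No lower barrier is named where the two lie within 1.0 kcal/mol; all barriers here are electronic energies in the gas phase; a barrier means, for both members, the height above the separated molecules; the energies at both levels rest on the geometries optimised at B3LYP-D3(BJ)/def2-SVP. At M06-2X/def2-TZVP, the methyl member has a barrier of 16.4 kcal/mol and the methoxy member one of 14.3 kcal/mol; the gap is 2.1 kcal/mol, and the lower barrier is the methoxy member's. The methyl member's barrier stands at 16.6 kcal/mol and the methoxy member's at 14.1 kcal/mol at ωB97M-V/def2-TZVP; the methoxy member's is the lower by 2.5 kcal/mol. From M06-2X/def2-TZVP to ωB97M-V/def2-TZVP the methyl member's barrier moves by +0.2 kcal/mol and the methoxy member's by -0.2 kcal/mol; with its sign, as the methoxy member's barrier less the methyl member's, the gap reads -2.1 kcal/mol and then -2.5 kcal/mol: a move of 0.4 kcal/mol. Over 150 counted pairs, made of 119 reactions of this class, 0.3 kcal/mol is the median size of a barrier's move and 0.4 kcal/mol that of a gap's; eight of ten gaps move by 0.7 kcal/mol or less; the order that is called at M06-2X/def2-TZVP, in 62 pairs, stands at ωB97M-V/def2-TZVP in 49, is turned round in none and is too close to call in 13; the class's count takes in this pair too. With a further pair of the class in view, carry the gap over from M06-2X/def2-TZVP to ωB97M-V/def2-TZVP unchanged and allow 0.7 kcal/mol, which covers eight cases of ten; a single barrier moves no further here than a gap: 0.3 kcal/mol in the median against 0.4 kcal/mol; these numbers are on the change of level alone, not on how true either level is. This pair's gap moves by 0.4 kcal/mol, within the allowance of 0.7 kcal/mol; the methoxy member has the lower barrier at M06-2X/def2-TZVP and at ωB97M-V/def2-TZVP alike: the order holds.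

How often such an estimate holds was counted on some computed cases of the class; for further cases it may hold less often.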